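The bonds to be made and broken in `F[C:5]1=[CH:1][CH2:6][CH:9]=[CH:7][CH2:10]1>>F[c:5]1[cH:1][cH:6][cH:9][cH:7][cH:10]1.[H][H]` are named by its atom labels: H6-H10 forms, H6-C6 breaks and C10-H10 breaks. As drawn, from left to right, this step is a loss of dihydrogen from a cyclohexa-1,4-diene to an arene. The reactant has a six-membered carbon ring whose atoms run C5, C1, C6, C9, C7, C10 and back to C5. C5 carries the fluorine atom and shares the ring double bond C1-C5 with C1, which bears one hydrogen. The other ring double bond is C7-C9, and C7 and C9 each bear one hydrogen. The remaining ring atoms, C6 and C10, are methylene carbons: C6 carries H6 and another hydrogen, and C10 carries H10 and another hydrogen. C6 is joined to C1 and C9, and C10 is joined to C5 and C7, so each methylene carbon has a doubly bonded carbon on either side. The two hydrogen atoms that leave come from different ring carbons, one from each methylene, and these two carbons stand opposite each other in the ring, with two ring atoms on each path between them. C10 is bonded directly to the fluorine-bearing C5, while C1 stands between C5 and C6. No carbon-carbon bond breaks. H6 and H10 leave as dihydrogen, and the other product is fluorobenzene. C6-C1, C6-C9, C5-C10 and C10-C7, single as drawn in the reactant, each gain double-bond character, while C1-C5 and C7-C9, double as drawn in the reactant, become ring bonds of the arene; C6 and C10 now bear one hydrogen each, and C5 keeps the fluorine atom. Geometries from B3LYP-D3(BJ)/def2-SVP; on them electronic energies in the gas phase, barriers from the reactant at its lowest located minimum. 54.5 kcal/mol at M06-2X/def2-TZVP, 53.7 kcal/mol at ωB97M-V/def2-TZVP: this step's barrier moves by -0.8 kcal/mol between the two. Over 73 steps of the class, computed alike, that change has a median of -0.7 kcal/mol; its middle eight tenths run from -0.9 kcal/mol to -0.4 kcal/mol: this step lies inside that span. A next step of this class computed alike: its barrier at M06-2X/def2-TZVP plus the class's median, give or take 0.3 kcal/mol, is what to expect at ωB97M-V/def2-TZVP: it held in eight of ten or more of these steps. For this step too the sum came within the allowance: 53.8 kcal/mol, 0.1 kcal/mol from its barrier at ωB97M-V/def2-TZVP.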